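`C[C@@:6](c1ccc(Br)cc1)([CH2:3][CH:7]=[CH2:8])[CH:1]=[CH2:2]`

The first thought on seeing this step goes to C6, the quaternary carbon that bears a methyl group and a bromophenyl group: `C[C@@:6](c1ccc(Br)cc1)([CH2:3][CH:7]=[CH2:8])[CH:1]=[CH2:2]>>C/[C:6](c1ccc(Br)cc1)=[CH:1]/[CH2:2][CH2:8][CH:7]=[CH2:3]`.

As drawn, from left to right, this step is a Cope rearrangement.

The drawing can be read atom by atom. C6 is joined to C3, a methylene carbon that leads through C7 to the terminal carbon C8. C6 is also joined to C1, which leads to the terminal carbon C2. Across this chain C3-C6 breaks and C8-C2 forms, while C7-C3 rises to a double bond and C6-C1 rises to a double bond. C8-C7 drops to a single bond, and so does C1-C2. The methyl and bromophenyl groups stay on C6, which ends as an alkene carbon in the product.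

The forecaster reasoned that the substituents on C6 would stabilise the partial radical character developing at that carbon in the transition state. It expected the aryl group to contribute especially to this stabilisation. The transition state should then be more dissociative than that of the unsubstituted parent. C3-C6 should be quite long at the saddle point, and C8-C2 should be somewhat long as well. The forecaster expected the breaking bond to be stretched further than the forming bond because of the stabilisation at C6. The forecaster argued that conjugation of the new alkene carbon with the aryl ring would make the step run downhill. It concluded that this drive and the aryl group on the breaking carbon would bring the barrier noticeably below that of the unsubstituted parent. The forecaster judged that the bonding at the saddle point would lie roughly midway between reactant and product, and it concluded that the transition state would be central.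

The calculation can now be set against these lines of thought, beginning with the energies. For everything that follows, here the level is ωB97X-D/def2-TZVP//B3LYP-D3(BJ)/def2-SVP in the gas phase, energies are told in electronic energy and a barrier is measured from the reactant at its lowest located minimum, save where something else is named.

The overall balance of the step comes to a -5.3 kcal/mol reaction energy in electronic energy between the reactant and the product, each at its lowest located minimum at ωB97X-D/def2-TZVP//B3LYP-D3(BJ)/def2-SVP in the gas phase. Between the two ends stands a barrier that comes to 38.0 kcal/mol in electronic energy above the reactant at its lowest located minimum at ωB97X-D/def2-TZVP//B3LYP-D3(BJ)/def2-SVP in the gas phase. The blind forecast of 29.0 kcal/mol for the barrier in electronic energy above the reactant at its lowest located minimum at ωB97X-D/def2-TZVP//B3LYP-D3(BJ)/def2-SVP in the gas phase turned out 9.0 kcal/mol too low.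

The geometry is the next question. At the saddle point the reacting atoms form a ring of six atoms, arranged as a chair. The new bond of this ring appears in the optimised structure with C8-C2 at 2.16 Å at the transition state, and the same pair of atoms ends with C8-C2 at 1.55 Å at the product end of the path. The blind forecast of 2.15 Å for C8-C2 at the transition state turned out 0.01 Å too short, which counts as a hit.

The path starts with C3-C6 at 1.56 Å at the reactant end of the path and arrives at C3-C6 at 2.13 Å at the transition state. The forecast of 2.35 Å for C3-C6 turned out 0.22 Å too long. C8-C2 at the transition state, 2.16 Å, and C3-C6, 2.13 Å, are about the same.

Distances alone leave open how the bonding is shared around the ring, and bond orders speak to that. Here by bond order is meant the Wiberg bond order in the IAO basis, by charge the IAO charge, at B3LYP-D3(BJ)/def2-SVP. The two bonds of the ring that are made and unmade carry a C8-C2 bond order of 0.41 at the transition state and a C3-C6 bond order of 0.44. Around the ring stand a C7-C3 bond order of 1.43 and a C6-C1 bond order of 1.35. The ring also holds a C8-C7 bond order of 1.48 and a C1-C2 bond order of 1.50.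

Expressed as progress, C8-C2 stands at 42% of its change in bond order, and C3-C6 stands at 54% of its change in bond order. The two forming and breaking bonds have made 48% of their change in bond order on average. The path runs in one stage. On where the saddle point stands between the two ends, the blind forecast that the transition state would be central holds: this is a central transition state.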